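What could the forecaster see? It saw this drawing, `N(c1ccncc1)n1c(ccc1)[CH:4]=[O:2].C1CC[N:7](/[CH:9]=[CH:8]\C)[C@@H]1C([OH:3])=O>>n1ccc(cc1)Nn1c([C@@H:4]([OH:2])[C@@H:8](C)/[CH:9]=[N+:7]2\CCC[C@H]2C([O-:3])=O)ccc1`, together with the list of bonds that change. It saw no computed number: no barrier, no length, no bond order.

In kind, the step is an addition of a proline enamine to an aldehyde.

Read the drawing slowly. In the substrate, C4 is the aldehyde carbon on the pyrrole ring and carries O2 by a double bond. In the propanal proline enamine, C9 is bonded to the ring nitrogen N7 and shares a double bond with C8, and C8 carries a methyl group. O3 and H3 belong to the carboxylic acid group of the proline unit. In the product, C4-C8 is a new bond, O2-H3 is a new bond and H3-O3 is lost. N7-C9 becomes a double bond, while C9-C8 and O2-C4 drop to single bonds. N7 bears a formal positive charge, and O3 bears a formal negative one.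

What has to be known here? How large is the barrier, and where does H3 sit between O2 and O3 at the saddle point?

The forecaster reasoned that C8 would attack C4 while the acid would deliver H3 to O2. It reasoned that the pyrrole ring would donate into the carbonyl group and would make C4 a weaker electrophile. The forecaster argued that in the gas phase the acid would have to neutralise the developing alkoxide. It expected favourable contacts between the partners to offset much of the distortion. It reasoned that joining two molecules into one ordered assembly would add a cost in free energy on top, and the barrier was guessed from those two items.

For the proton, the forecaster reasoned that the developing alkoxide at O2 would be much more basic than the carboxylate at O3. The short distance between the two oxygens should place H3 about equally far from both. It expected the proton to stand very slightly nearer O2.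

What does the calculation say? Both energies and geometries rest on a neural network potential named OrbMol v2. Values are gas-phase free energy (low modes after Grimme, 1 atm and 298 K), measured from the separated molecules.

How high, then, is the barrier? The calculation yields a barrier of 20.7 kcal/mol. The blind guess of 19.0 kcal/mol for the barrier was 1.7 kcal/mol too low. The path was followed from a single starting conformer.

And the two sides of the step? They differ by a 9.5 kcal/mol reaction energy, between the separated, relaxed molecules of both sides.

Now the saddle point itself. The Wiberg bond orders were computed with GFN2-xTB. How far has each bond changed? Around the carbons, the computed structure has a C4-C8 bond order of 0.47 in the transition structure, a C9-C8 bond order of 1.32 and an N7-C9 bond order of 1.45. At the carbonyl group it has an O2-C4 bond order of 1.34. Around the proton it has an O2-H3 bond order of 0.24 and an H3-O3 bond order of 0.59.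

What about the lengths? The new carbon-carbon bond shows C4-C8 measuring 1.93 Å in the transition state and C4-C8 at 1.58 Å at the path's end. Which oxygen holds H3? O2-H3 at the transition state, 1.36 Å, is longer than H3-O3, 1.08 Å.

Each of these two bonds needs its own check. The bond to O2 shows O2-H3 measuring 0.99 Å at the path's end and O2-H3 at 1.36 Å in the transition structure. The guess of 1.20 Å for O2-H3 lay 0.16 Å too short.

The acid group shows an H3-O3 distance of 0.98 Å at the path's start and H3-O3 at 1.08 Å at the saddle. The guess of 1.22 Å for H3-O3 was 0.14 Å too long. The potential was trained to match ωB97M-V in def2-TZVPD. One shift fitted to DFT on related steps lowered the energy of the saddle point by three tenths of a kcal/mol. Not drawn is a hydrogen bond at the end, from a hydrogen on nitrogen of the substrate to O3.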